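The bonds to be made in the step `CCC(=O)[C:9](COC/[CH:4]=[CH:6]/[CH:2]=[CH2:7])=[CH2:1]>>CCC(=O)[C@@:9]12COC[C@@H:4]1[CH:6]=[CH:2][CH2:7][CH2:1]2` are C7-C1 and C4-C9. C1-C9, C7-C2 and C6-C4 each drop to a single bond, and C2-C6 rises to a double bond. As drawn, from left to right, this step is an intramolecular Diels-Alder reaction. C4, C6, C2 and C7 make up a chain of two conjugated double bonds, and C1-C9 is a separate double bond. C9 bears the carbonyl group, and a methylene, the oxygen and a second methylene link C9 to C4. The product `CCC(=O)[C@]12CCC=C[C@H]1COC2` holds a six-membered carbon ring fused to a five-membered ring that contains the oxygen. The saddle point is cis, and in it the carbonyl group is s-cis to the C1-C9 double bond.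

How high is it? What becomes of that number when the kind of energy changes, when the level changes on the same geometries, and when a continuum medium is added? Where does the path end?

A barrier needs a convention. Unless something else is named, an energy here is an electronic energy at ωB97M-V/def2-TZVP on geometries from B3LYP-D3(BJ)/def2-SVP in the gas phase, and a barrier is counted from the reactant at its lowest located minimum. The saddle point then has a barrier in electronic energy above the reactant at its lowest located minimum at ωB97M-V/def2-TZVP//B3LYP-D3(BJ)/def2-SVP in the gas phase that comes to 22.3 kcal/mol. Zero-point energy brings a barrier in electronic energy with zero-point energy above the reactant at its lowest located minimum at ωB97M-V/def2-TZVP//B3LYP-D3(BJ)/def2-SVP in the gas phase that comes to 23.1 kcal/mol. Enthalpy gives a barrier in enthalpy above the reactant at its lowest located minimum at ωB97M-V/def2-TZVP//B3LYP-D3(BJ)/def2-SVP in the gas phase that comes to 21.7 kcal/mol. The free energy of activation is the Gibbs energy of the saddle point minus the Gibbs energy of the reactant, each at a stated temperature and standard state. Under the harmonic treatment of vibrations, the calculation reports a barrier in free energy (harmonic, 1 atm) above the reactant at its lowest located minimum at ωB97M-V/def2-TZVP//B3LYP-D3(BJ)/def2-SVP in the gas phase that comes to 26.5 kcal/mol, and the change of standard state leads to a barrier in free energy (harmonic, 1 M) above the reactant at its lowest located minimum at ωB97M-V/def2-TZVP//B3LYP-D3(BJ)/def2-SVP in the gas phase that comes to 26.5 kcal/mol. A different treatment of the low modes brings a barrier in free energy (low modes after Grimme, 1 atm) above the reactant at its lowest located minimum at ωB97M-V/def2-TZVP//B3LYP-D3(BJ)/def2-SVP in the gas phase that comes to 25.2 kcal/mol, and the same switch of standard state gives a barrier in free energy (low modes after Grimme, 1 M) above the reactant at its lowest located minimum at ωB97M-V/def2-TZVP//B3LYP-D3(BJ)/def2-SVP in the gas phase that comes to 25.2 kcal/mol.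

The same geometries can be taken to other levels: on the geometries optimised at B3LYP-D3(BJ)/def2-SVP, the saddle point's and those of the minima on both sides, the barrier in electronic energy above the reactant at its lowest located minimum in the gas phase comes to 16.6 kcal/mol at B3LYP-D3(BJ)/def2-SVP, 19.6 kcal/mol at B3LYP-D3(BJ)/def2-TZVP, 22.8 kcal/mol at ωB97X-D/6-311+G(d,p), 20.8 kcal/mol at ωB97X-D/def2-SVP and 22.3 kcal/mol at ωB97M-V/def2-TZVP. Counted against the level of the geometries, in electronic energy in the gas phase, the change from B3LYP-D3(BJ)/def2-SVP to B3LYP-D3(BJ)/def2-TZVP//B3LYP-D3(BJ)/def2-SVP raises the barrier, counted from the reactant at its lowest located minimum, by 3.0 kcal/mol. Likewise, in electronic energy in the gas phase, the change from B3LYP-D3(BJ)/def2-SVP to ωB97X-D/def2-SVP//B3LYP-D3(BJ)/def2-SVP raises the barrier, counted from the reactant at its lowest located minimum, by 4.2 kcal/mol. On those geometries again, in electronic energy in the gas phase, the change from B3LYP-D3(BJ)/def2-SVP to ωB97X-D/6-311+G(d,p)//B3LYP-D3(BJ)/def2-SVP raises the barrier, counted from the reactant at its lowest located minimum, by 6.2 kcal/mol. Continuum media come last: going from the gas phase to a conductor-like polarizable continuum model of acetonitrile at B3LYP-D3(BJ)/def2-SVP, in electronic energy, moves the barrier, counted from the reactant at its lowest located minimum, by 0.6 kcal/mol, which counts as about the same, and going from the gas phase to the SMD (solvation model based on density) continuum model of acetonitrile at B3LYP-D3(BJ)/def2-SVP, in electronic energy, moves the barrier, counted from the reactant at its lowest located minimum, by 0.4 kcal/mol, which counts as about the same. For the other solvent, going from the gas phase to a conductor-like polarizable continuum model of toluene at B3LYP-D3(BJ)/def2-SVP, in electronic energy, moves the barrier, counted from the reactant at its lowest located minimum, by 0.4 kcal/mol, which counts as about the same, and going from the gas phase to the SMD (solvation model based on density) continuum model of toluene at B3LYP-D3(BJ)/def2-SVP, in electronic energy, moves the barrier, counted from the reactant at its lowest located minimum, by 0.3 kcal/mol, which counts as about the same.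

The path ends with a reaction energy in electronic energy between the minima at the two ends of the path at B3LYP-D3(BJ)/def2-SVP in the gas phase that comes to -35.7 kcal/mol. The calculation also finds a reaction energy in electronic energy between the minima at the two ends of the path at ωB97M-V/def2-TZVP//B3LYP-D3(BJ)/def2-SVP in the gas phase that comes to -40.7 kcal/mol.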